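Question: for the addition of `C[CH:9]=[O:2]` to `[H]/N=[C:7](\N)[O:4]N` that gives `[H]/N=C(/N)O[C@@H](C)ON`, which bonds change, what does the saddle point look like, and how high is the barrier?

The reacting atoms C9, O2, C7 and O4 form a ring of four atoms at the transition state. Written with labels, the step is `C[CH:9]=[O:2].[H]/N=[C:7](\N)[O:4]N>>[H]/N=[C:7](/N)[O:2][C@@H:9](C)[O:4]N`. In the aldehyde, C9 carries a methyl group and a hydrogen and is drawn with a double bond to O2. In the other reactant, C7 carries an imine nitrogen, an amino group and O4, and O4 in turn carries an amino group. In the product, the aldehyde unit stands between C7 and O4. Reading the two drawings side by side gives the list of changes. C9-O4 forms. O2-C7 forms. C7-O4 breaks. C9-O2 drops to a single bond. The product is one molecule, in which C9 is bonded to both oxygen atoms and to its methyl group and hydrogen.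

The drawings leave several things open. How close are the atoms of the two new bonds at the saddle point, and how stretched is the bond that breaks? How much of its change has each bond made there? Does the saddle point look like the reactants or like the product?

The RGD1 data set reports no path followed from this saddle point at a DFT level; it assigned the saddle point to this reaction with a trained classifier. The saddle point and the energies are the set's: electronic energies at B3LYP-D3/TZVP in the gas phase, each side as the set optimised it, each molecule on its own. Ours, at B3LYP-D3(BJ)/def2-SVP on the set's geometries, are the bond orders (Wiberg, IAO basis) and the IAO charges.

On the geometry of the four-membered ring, the optimised structure has 1.62 Å for C9-O4 and 1.88 Å for O2-C7 and 1.72 Å for C7-O4 at the transition state. Between the two new bonds, the bond order of O2-C7 at the transition state, 0.37, is smaller than that of C9-O4, 0.65. The bond that breaks is described by C7-O4 with a bond order of 0.51 at the transition state, and the carbonyl bond appears as C9-O2 with a bond order of 1.20.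

On how far each bond has come: C9-O4 has made 68% of its change in bond order, O2-C7 has made 37% of its change in bond order, and C7-O4 has made 50% of its change in bond order. Over the whole set, the three forming and breaking bonds have made 52% of their change in bond order on average. On the question of which side the saddle point looks like: the transition state is central.

Now the energies. The calculation finds a barrier of 39.1 kcal/mol above the separate reactants. The comparison of the two sides comes out as a -16.3 kcal/mol reaction energy. For the back reaction the computed value is a reverse barrier of 55.5 kcal/mol above the product.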